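`CCC(=O)[C:5]1=[C:1](OC)[CH2:9][O:6][C:7](=O)[CH2:2]1`

In the reactant a propanoyl group sits on C5 and a methoxy group on C1, the two ends of the ring double bond, and each of these carbons has a methylene neighbour in the ring, C2 beside C5 and C9 beside C1: `CCC(=O)[C:5]1=[C:1](OC)[CH2:9][O:6][C:7](=O)[CH2:2]1>>CCC(=O)[C:5]([C:1](OC)=[CH2:9])=[CH2:2].O=[C:7]=[O:6]`. The step drawn here, read from left to right, is a retro-hetero-Diels-Alder loss of carbon dioxide from a 3,6-dihydro-2-pyranone to a diene.

The reactant is a six-membered lactone whose ring runs from C5 through C1, C9, O6, C7 and C2 and back to C5. C7 is the lactone carbonyl carbon: it bears a doubly bonded oxygen outside the ring, the ring oxygen O6 and the methylene carbon C2. C9 joins C1 to O6 and carries two hydrogens and no other group. C2 joins C5 to C7 and likewise carries two hydrogens and no other group. The ethyl end of the propanoyl group and the methyl of the methoxy group stand outside the set of reacting atoms.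

Two ring bonds break, C2-C7 and C9-O6, and these are the two bonds that tie the O6-C7 unit to the remaining ring carbons. As drawn, no bond forms between atoms that were unbonded in the reactant. C2-C5 rises to a double bond, C1-C9 rises to a double bond and O6-C7 rises to a double bond, while C5-C1 drops to a single bond. The ring is gone in the products: O6 and C7 leave as carbon dioxide, and the open-chain diene has two new methylene ends, C2 on C5, which keeps the propanoyl group, and C9 on C1, which keeps the methoxy group.

Electronic energies in the gas phase, barriers from the reactant at its lowest located minimum; both levels on geometries from B3LYP-D3(BJ)/def2-SVP. From B3LYP-D3(BJ)/def2-SVP to ωB97M-V/def2-TZVP this step's barrier goes from 45.7 kcal/mol to 52.2 kcal/mol: by +6.5 kcal/mol. That move has a median of +5.8 kcal/mol in its class (476 steps computed alike) and runs from +4.9 kcal/mol to +7.3 kcal/mol in eight of ten: this step lies inside that span. The barrier at B3LYP-D3(BJ)/def2-SVP with the class's median added came within 1.5 kcal/mol of the barrier at ωB97M-V/def2-TZVP in eight of ten or more of these steps: allow for as much on a next step of the class. On this step itself 45.7 kcal/mol with the median added gives 51.5 kcal/mol, 0.7 kcal/mol from the 52.2 kcal/mol at ωB97M-V/def2-TZVP: within that allowance.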